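The bonds to be made and broken can be read from the reaction as drawn, `CC[C:4]#[CH:8].C[B:1](C)[Cl:7]>>CC/[C:4](=[CH:8]/[Cl:7])[B:1](C)C`. C4-B1 forms, C8-Cl7 forms, and B1-Cl7 breaks. C4-C8 is a triple bond in the alkyne and a double bond in the product. On the left, B1 carries two methyl groups and Cl7; on the right, B1 keeps both methyl groups and is bonded to C4, the carbon that bears the ethyl group, while Cl7 is bonded to C8, the carbon that bears the hydrogen. The step drawn here, read from left to right, is a haloboration of an alkyne, boron and the halogen adding to one side over four centres.

The saddle point and the minima on both sides were optimised at B3LYP-D3(BJ)/def2-SVP in the gas phase. Every other level discussed here is a single point on those geometries. How high is the barrier of this step, and how far does that number differ from one level to another? What becomes of the reaction energy across the same levels? Unless something else is named, barriers are counted from the separated molecules and given in electronic energy, in the gas phase, at B3LYP-D3(BJ)/def2-SVP.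

The discussion begins with the shifts. Two of the other levels differ from the geometry's own in the basis set alone. Going from B3LYP-D3(BJ)/def2-SVP to B3LYP-D3(BJ)/6-31G(d)//B3LYP-D3(BJ)/def2-SVP, in electronic energy in the gas phase, lowers the barrier, counted from the separated molecules, by 1.1 kcal/mol. Going from B3LYP-D3(BJ)/def2-SVP to B3LYP-D3(BJ)/def2-TZVP//B3LYP-D3(BJ)/def2-SVP, in electronic energy in the gas phase, raises the barrier, counted from the separated molecules, by 3.2 kcal/mol.

Two further levels keep the basis set of the geometry's own level and change the method. Going from B3LYP-D3(BJ)/def2-SVP to B3LYP/def2-SVP//B3LYP-D3(BJ)/def2-SVP, in electronic energy in the gas phase, raises the barrier, counted from the separated molecules, by 7.3 kcal/mol. Going from B3LYP-D3(BJ)/def2-SVP to ωB97X-D/def2-SVP//B3LYP-D3(BJ)/def2-SVP, in electronic energy in the gas phase, raises the barrier, counted from the separated molecules, by 1.7 kcal/mol.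

One level changes both the method and the basis set. Going from B3LYP-D3(BJ)/def2-SVP to M06-2X/6-31G(d)//B3LYP-D3(BJ)/def2-SVP, in electronic energy in the gas phase, raises the barrier, counted from the separated molecules, by 1.8 kcal/mol.

Now the barriers themselves, in the same order, and for this one saddle point alone. The reference point is a barrier that comes to 16.5 kcal/mol in electronic energy above the separated molecules at B3LYP-D3(BJ)/def2-SVP in the gas phase. The two changes of basis set lead to a barrier that comes to 15.4 kcal/mol in electronic energy above the separated molecules at B3LYP-D3(BJ)/6-31G(d)//B3LYP-D3(BJ)/def2-SVP in the gas phase and to a barrier that comes to 19.7 kcal/mol in electronic energy above the separated molecules at B3LYP-D3(BJ)/def2-TZVP//B3LYP-D3(BJ)/def2-SVP in the gas phase. The two changes of method bring a barrier that comes to 23.8 kcal/mol in electronic energy above the separated molecules at B3LYP/def2-SVP//B3LYP-D3(BJ)/def2-SVP in the gas phase and a barrier that comes to 18.2 kcal/mol in electronic energy above the separated molecules at ωB97X-D/def2-SVP//B3LYP-D3(BJ)/def2-SVP in the gas phase. The remaining case is a barrier that comes to 18.3 kcal/mol in electronic energy above the separated molecules at M06-2X/6-31G(d)//B3LYP-D3(BJ)/def2-SVP in the gas phase.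

The reaction energies take the same order, and they compare the relaxed molecules of the left side with the relaxed product of the right. The reference point here is a reaction energy that comes to -11.6 kcal/mol in electronic energy between the separate, relaxed molecules of the two sides at B3LYP-D3(BJ)/def2-SVP in the gas phase. The changes of basis set give a reaction energy that comes to -13.8 kcal/mol in electronic energy between the separate, relaxed molecules of the two sides at B3LYP-D3(BJ)/6-31G(d)//B3LYP-D3(BJ)/def2-SVP in the gas phase and a reaction energy that comes to -8.9 kcal/mol in electronic energy between the separate, relaxed molecules of the two sides at B3LYP-D3(BJ)/def2-TZVP//B3LYP-D3(BJ)/def2-SVP in the gas phase. The changes of method give a reaction energy that comes to -4.9 kcal/mol in electronic energy between the separate, relaxed molecules of the two sides at B3LYP/def2-SVP//B3LYP-D3(BJ)/def2-SVP in the gas phase and a reaction energy that comes to -12.3 kcal/mol in electronic energy between the separate, relaxed molecules of the two sides at ωB97X-D/def2-SVP//B3LYP-D3(BJ)/def2-SVP in the gas phase. The series closes with a reaction energy that comes to -11.5 kcal/mol in electronic energy between the separate, relaxed molecules of the two sides at M06-2X/6-31G(d)//B3LYP-D3(BJ)/def2-SVP in the gas phase.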